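The secondary amine `[CH3:1][CH2:5][NH:9]C(C)C` carries an isopropyl group and an ethyl group on N9, and its reaction is drawn as `CC(C)[NH:9][CH2:5][CH3:1]>>[H]/[C-:5]=[NH+:9]/C(C)C.[CH4:1]`. A class here gathers steps in which the same bonds change; in this step a carbon-hydrogen bond forms, a carbon-carbon bond breaks, a carbon-hydrogen bond breaks and a carbon-nitrogen single bond becomes a double bond; its fellow members are steps that start from one molecule, from two public data sets, recomputed here. In the steps of one class the same bonds change and the same ones share an atom; the members have at most 10 non-hydrogen atoms. The reactant is one neutral molecule with no ring and no multiple bond. N9 bears one hydrogen, the central carbon of the isopropyl group and C5. C5 is the methylene carbon of the ethyl group: it bears H5, a second hydrogen, N9 and the methyl carbon C1, and C1 bears three hydrogens. Three of the four changing bonds meet at C5. H5 is the atom shared by the two carbon-hydrogen bonds that change: C5-H5 breaks and C1-H5 forms. C5-C1 breaks in the same step, and C5-N9 rises to a double bond. At the saddle point, three of the four named atoms form a ring, and the other labelled atom lies outside it. The products are two molecules. In `[H]/[C-:5]=[NH+:9]/C(C)C`, C5 bears one hydrogen and a formal negative charge, and N9 bears a formal positive charge. The methyl carbon C1, with the former H5 as its fourth hydrogen, is now methane, `C`. In this class one molecule passes through the saddle point; level, geometries and harmonic frequencies: B3LYP-D3(BJ)/def2-SVP; an ideal gas, 298.15 K, 1 atm; barriers count from the minimum at the reactant end of the path. A free energy of activation holds more than the electronic barrier: the changes in zero-point energy and thermal enthalpy, and the entropy change times minus the temperature. For this step the calculation gives 73.4 kcal/mol in electronic energy and 67.6 kcal/mol in free energy: its correction is -5.8 kcal/mol. Taken alone the entropy term amounts to -1.3 kcal/mol; with one molecule, translation is kept and rotation nearly so, and what changes is vibration. Over 89 counted steps of the class: a median correction of -5.5 kcal/mol, -6.4 kcal/mol to -4.3 kcal/mol for four in five; this step's correction lies inside that range. With only the electronic barrier of a further step in hand: take off 5.5 kcal/mol, keep 1.2 kcal/mol as margin; at least four of five counted steps lay inside. Tried on this step: 73.4 kcal/mol with 5.5 kcal/mol taken off comes to 67.9 kcal/mol; the calculation gives 67.6 kcal/mol: 0.3 kcal/mol off, inside the margin.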